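`c1ccc([N-:6][N+:3]#[CH:7])cc1.CC/[CH:9]=[CH:1]/C`

Five atoms carry this problem, and I write them down. C7, N3 and N6 belong to `c1ccc([N-:6][N+:3]#[CH:7])cc1`. C9 and C1 belong to `CC/[CH:9]=[CH:1]/C`. I read the chain C7, N3, N6 atom by atom. C7 bears one hydrogen. N3, in the middle, holds the formal positive charge. N6 holds the formal negative charge and the phenyl ring. The alkene offers two carbons joined by a double bond. C9 bears the ethyl group. C1 bears the methyl group. Each of them also bears one hydrogen.

If the two ends of the chain join the two alkene carbons, a ring of five atoms closes. There are two ways to pair them, and I take them in turn.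

Path 1 pairs C7 with C1 and N6 with C9: `c1ccc([N-:6][N+:3]#[CH:7])cc1.CC/[CH:9]=[CH:1]/C>>CC[C@H:9]1[N:6](c2ccccc2)[N:3]=[CH:7][C@@H:1]1C`. C7-C1 forms, and N6-C9 forms. In the product `CC[C@@H:9]1[C@@H:1](C)[CH:7]=[N:3][N:6]1c1ccccc1`, the carbon with the ethyl group is bonded to the nitrogen that holds the phenyl ring. The carbon with the methyl group is bonded to C7.

Path 2 swaps the partners: `c1ccc([N-:6][N+:3]#[CH:7])cc1.CC/[CH:9]=[CH:1]/C>>CC[C@@H:9]1[CH:7]=[N:3][N:6](c2ccccc2)[C@H:1]1C`. C7-C9 forms, and N6-C1 forms. Its product `CC[C@@H:9]1[CH:7]=[N:3][N:6](c2ccccc2)[C@H:1]1C` has the carbon with the methyl group bonded to N6 and the carbon with the ethyl group bonded to C7.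

Some things I read off both drawings alike. C1-C9 drops to a single bond. C7-N3 is drawn triple on the left and double on the right. The fork comes down to one choice: which alkene carbon meets C7?

I have my questions ready. How far have the new bonds come at each transition state? How high is each barrier? What do the charges on the alkene carbons show?

I fix my terms now: charges are IAO charges and bond orders are Wiberg bond orders in the IAO basis, at B3LYP-D3(BJ)/def2-SVP. Path 1 comes up for inspection. C7-C1 stands at 26% of its change in bond order at the transition state of path 1, and N6-C9 stands at 18% of its change in bond order. Now the swapped pairing. C7-C9 stands at 26% of its change in bond order at the transition state of path 2, and N6-C1 stands at 18% of its change in bond order. Where do these saddle points stand along their paths? The transition state is early in both paths.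

Next comes the height of each pass. Unless something else is named, barriers are counted from the separated molecules and given in electronic energy, in the gas phase, at ωB97M-V/def2-TZVP//B3LYP-D3(BJ)/def2-SVP. I set the two side by side: the barrier in electronic energy above the separated molecules at ωB97M-V/def2-TZVP//B3LYP-D3(BJ)/def2-SVP in the gas phase on path 1, 8.0 kcal/mol, and that on path 2, 7.9 kcal/mol, are about the same. I write the gap down: the barrier in electronic energy above the separated molecules at ωB97M-V/def2-TZVP//B3LYP-D3(BJ)/def2-SVP in the gas phase of path 2 and that of path 1 lie 0.1 kcal/mol apart, which counts as about the same. My verdict is short: path 2 and path 1 lie too close to name a winner.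

The product side comes next. The reaction energy in electronic energy between the separate, relaxed molecules of the two sides at ωB97M-V/def2-TZVP//B3LYP-D3(BJ)/def2-SVP in the gas phase on path 1, -69.1 kcal/mol, and that on path 2, -69.1 kcal/mol, are about the same.

Now the charges at the saddle points. I note the chain ends once: the two paths are about the same in the charge on C7 and the charge on N6, all at the transition state. The alkene carbons are where the partners differ. On path 1, C1 meets C7 and C9 meets N6. Path 1 shows C1 with a charge of -0.14 e at the transition state of path 1 and C9 with a charge of -0.12 e. On path 2, C9 meets C7 and C1 meets N6. Path 2 shows C9 with a charge of -0.14 e at the transition state of path 2 and C1 with a charge of -0.11 e.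

I close with one more look at the barriers: the barrier in electronic energy above the separated molecules at B3LYP-D3(BJ)/def2-SVP in the gas phase on path 1, 4.2 kcal/mol, and that on path 2, 4.0 kcal/mol, are about the same.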